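Start with what the drawing shows: `Br[C:4]([CH:8]=[CH2:3])=[CH2:6].CSC1=CC(=O)[CH:5]=[CH:9]C1=O>>CSC1=CC(=O)[C@H:5]2[CH2:3][CH:8]=[C:4](Br)[CH2:6][C@H:9]2C1=O`. Which groups sit where? In the open chain C6, C4, C8, C3, a bromine sits on C4, one of the two inner carbons. In the ring, C5 and C9 share a double bond, and each of them stands next to a carbonyl group. A methylthio group sits on the other ring double bond, away from C5 and C9. Which bonds must change? C3-C5 forms and C6-C9 forms, and a new six-membered ring closes. C5-C9, C4-C6 and C3-C8 each drop to a single bond, and C8-C4 rises to a double bond. The step drawn here, read from left to right, is a Diels-Alder reaction.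

What can you make of this from the structures alone? The forecaster reasoned that the two carbonyl groups would leave C5 and C9 strongly electron-poor. It reasoned that the bromine would leave the diene moderately electron-rich, and it judged the pairing favorable. The forecaster argued that two new sigma bonds replacing two pi bonds should release energy, and that lost conjugation in the ring should temper that release.

Now you need numbers. First fix the terms: energies are given in electronic energy at ωB97M-V/def2-TZVP//B3LYP-D3(BJ)/def2-SVP in the gas phase and a barrier is counted from the separated molecules, unless something else is named. How high is the barrier? The calculation gives a 13.1 kcal/mol barrier in electronic energy above the separated molecules at ωB97M-V/def2-TZVP//B3LYP-D3(BJ)/def2-SVP in the gas phase. The blind forecast of 18.0 kcal/mol for the barrier in electronic energy above the separated molecules at ωB97M-V/def2-TZVP//B3LYP-D3(BJ)/def2-SVP in the gas phase lies 4.9 kcal/mol over the calculated value.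

Where does that count start? It can start from the separated molecules or from the complex of the two partners. The second choice brings an 18.2 kcal/mol barrier in electronic energy above the complex of the two partners at ωB97M-V/def2-TZVP//B3LYP-D3(BJ)/def2-SVP in the gas phase. Counted from the complex of the two partners the barrier in electronic energy at B3LYP-D3(BJ)/def2-SVP in the gas phase is 7.5 kcal/mol higher than counted from the separated molecules. The depth of the complex is no sharp number here: in a double-zeta basis close partners borrow each other's basis functions, and that lowers both the complex and the transition state by a few kcal/mol against the separated molecules.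

Now turn to the method. With the saddle point and the minima on both sides kept as optimised at B3LYP-D3(BJ)/def2-SVP, the barrier in electronic energy above the separated molecules in the gas phase comes to 5.7 kcal/mol at B3LYP-D3(BJ)/def2-SVP, 12.7 kcal/mol at M06-2X/def2-TZVP, 4.0 kcal/mol at PBE0-D3(BJ)/def2-SVP and 13.1 kcal/mol at ωB97M-V/def2-TZVP. What does each of two methods do to the figure from the geometries' own method? Going from B3LYP-D3(BJ)/def2-SVP to M06-2X/def2-TZVP//B3LYP-D3(BJ)/def2-SVP, in electronic energy in the gas phase, raises the barrier, counted from the separated molecules, by 7.0 kcal/mol. Going from B3LYP-D3(BJ)/def2-SVP to PBE0-D3(BJ)/def2-SVP//B3LYP-D3(BJ)/def2-SVP, in electronic energy in the gas phase, lowers the barrier, counted from the separated molecules, by 1.7 kcal/mol.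

Where does the step lead? The calculation finds a reaction energy of -46.0 kcal/mol in electronic energy between the separate, relaxed molecules of the two sides at ωB97M-V/def2-TZVP//B3LYP-D3(BJ)/def2-SVP in the gas phase. The blind forecast of -31.0 kcal/mol for the reaction energy in electronic energy between the separate, relaxed molecules of the two sides at ωB97M-V/def2-TZVP//B3LYP-D3(BJ)/def2-SVP in the gas phase lies 15.0 kcal/mol over the calculated value. The path itself shows a reaction energy of -40.9 kcal/mol in electronic energy between the minima at the two ends of the path at ωB97M-V/def2-TZVP//B3LYP-D3(BJ)/def2-SVP in the gas phase. The same path yields a reaction energy of -37.2 kcal/mol in electronic energy between the minima at the two ends of the path at B3LYP-D3(BJ)/def2-SVP in the gas phase.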